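Student: how do I estimate the barrier for this double hydrogen transfer, and which new bond to hydrogen has come further at the saddle point?

Here is the problem as it is set. Take the reaction `[CH3:4][CH3:6].C=C(C)[C:1]#[CH:2]>>[CH2:4]=[CH2:6].C=C(C)[CH:1]=[CH2:2]`, in which the alkane `[CH3:4][CH3:6]` hands two hydrogens to `[CH:2]#[C:1]C(=C)C`. How high is the barrier, and which of the two forming bonds, C1-H6 or C2-H4, is further along at the transition state? The answer is wanted in the following convention. The RGD1 data set gives the saddle point and the energies: electronic energies at B3LYP-D3/TZVP in the gas phase, each side as the set optimised it, each molecule on its own. Ours, on the set's geometries, are the bond orders (Wiberg, IAO basis) and the IAO charges, at B3LYP-D3(BJ)/def2-SVP. The set assigned the saddle point to this reaction with a trained classifier, and it reports no path followed from it at a DFT level.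

Now the solution, from the drawn structures. H4 sits on C4 and H6 on C6, the two carbons of the alkane. In the products the former H4 is bonded to C2, the terminal carbon of the triple bond, and H6 to C1, the carbon that bears the isopropenyl group. So C2-H4 and C1-H6 form, while C4-H4 and C6-H6 break. The reacting atoms close a ring of six atoms at the transition state.

How high should the barrier be? The forecaster reasoned that two strong bonds of an unactivated alkane would have to stretch at once. It reasoned that the release of energy on reducing a triple bond should bring the barrier below that of the thermoneutral parent transfer.

And the lengths? The forecaster expected the release of energy to keep the breaking bonds short and the forming ones long. The forecaster argued that bonding at C2 should be more advanced, because the isopropenyl group could delocalise radical character left on C1. It therefore expected C4-H4 to be the more stretched breaking bond and C1-H6 the longer forming bond.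

For the climb, the calculation gives a barrier of 46.1 kcal/mol above the separate reactants. On that height: the blind forecast of 42.0 kcal/mol for the barrier lies 4.1 kcal/mol under the calculated value. The balance of the two sides is a reaction energy that comes to -10.6 kcal/mol. The way back has a reverse barrier of 56.6 kcal/mol above the separate products.

The optimised saddle point shows C1-H6 at 1.49 Å and C2-H4 at 1.31 Å and C6-H6 at 1.27 Å and C4-H4 at 1.42 Å at the transition state. The forecast of 1.58 Å for C1-H6 is 0.09 Å longer than the calculated value and counts as a hit. For the breaking bond at C4, the forecast of 1.35 Å for C4-H4 is 0.07 Å shorter than the calculated value and counts as a hit. On how much each forming bond has changed: C2-H4 has made 55% of its change in bond order, and C1-H6 has made 36% of its change in bond order.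

The answer: a barrier of 46.1 kcal/mol above the separate reactants at B3LYP-D3/TZVP; C2-H4 further along than C1-H6 at the transition state.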